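Notes to self, starting with what sits where in `C[C:7]1=[C:4](c2ccncc2)[CH2:5][S:1](=O)(=O)[CH2:9]1`. C4 carries the pyridyl ring, C7 carries a methyl group, and a double bond joins these two carbons. C5 and C9 are plain methylene carbons. C5 is bonded to C4, so the pyridyl ring sits on the neighbour of C5. C9 is bonded to C7, so the methyl group sits on the neighbour of C9. S1 bears two oxygens and links C5 to C9. The ring has five atoms, one of them sulfur.

The products are the diene `[CH2:9]=[C:7](C)[C:4](=[CH2:5])c1ccncc1` and the small fragment `O=[S:1]=O`. C5-S1 and C9-S1 break. C5-C4 rises to a double bond, C7-C9 rises to a double bond, and C4-C7 drops to a single bond.

What would one expect from the structures alone? The forecaster judged this to be a cheletropic loss of the sulfur with both its oxygens as one fragment. It reasoned that both bond cleavages belong to a single pericyclic event. It expected one transition state with no intermediate, so a path in one stage. The forecaster argued that the pyridyl ring on C4 could take up developing electron density or radical character by conjugation, but for C5-S1 cleavage this is mistaken: the charge or radical would lie on the allyl ends, C5 and C7, while the pyridyl ring sits on the middle carbon. On the forecaster's premise, a methyl group on C7 would help less. The forecaster concluded that C5-S1 should change before C9-S1. For the barrier, the forecaster reasoned that two bonds to a single atom must weaken together, and that the conjugated diene product would lower the climb somewhat. The transition state was expected to be central, with both carbon-sulfur bonds long and the diene partly formed.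

Now the path itself, from the reactant end. Unless something else is named, an energy here is an electronic energy at B3LYP-D3(BJ)/def2-SVP in the gas phase, and a barrier is counted from the minimum at the reactant end of the path. By bond order is meant the Wiberg bond order in the IAO basis.

The pair to watch is the two bonds that hold S1 to C5 and C9. Here is where they stand near the start of the stretch: 2% into the stretch of the path in which the bonds change, the electronic energy at B3LYP-D3(BJ)/def2-SVP in the gas phase stands at 6.8 kcal/mol above the minimum at the reactant end of the path; C5-S1 is 1.88 Å long (bond order 0.70), C9-S1 is 1.86 Å long (0.72).

Where does the transition state lie on that stretch? The transition state comes at 53% of the stretch of the path in which the bonds change. The blind forecast that the transition state would be central holds: judged by how far the bond changes have come, the transition state is central.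

How high is the saddle point? The calculation has a 20.5 kcal/mol barrier in electronic energy above the minimum at the reactant end of the path at B3LYP-D3(BJ)/def2-SVP in the gas phase. Right beside it goes a 35.0 kcal/mol barrier in electronic energy above the minimum at the reactant end of the path at ωB97M-V/def2-TZVP//B3LYP-D3(BJ)/def2-SVP in the gas phase. The blind forecast of 36.0 kcal/mol for the barrier in electronic energy above the minimum at the reactant end of the path at B3LYP-D3(BJ)/def2-SVP in the gas phase was 15.5 kcal/mol too high.

Do the two carbon-sulfur bonds change together or one after the other? Take each bond in turn. C5-S1 is half changed at 46% of the stretch of the path in which the bonds change. For the other bond, C9-S1 is half changed at 54% of that stretch. The blind forecast that C5-S1 would change before C9-S1 along the path has the numbers leaning in its favour: they put C5-S1 ahead, though not by enough on every measure for a firm call.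

How many stages does the whole path have? The forecast that the path would run in one stage holds: the path runs in one stage.

What remains to look at is the product end of the stretch, with the same two bonds to S1 in view. 99% into the stretch of the path in which the bonds change, the electronic energy at B3LYP-D3(BJ)/def2-SVP in the gas phase stands at 9.4 kcal/mol above the minimum at the reactant end of the path; C5-S1 is 2.86 Å long (bond order 0.05), C9-S1 is 2.73 Å long (0.09).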